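The forecaster pictured a bent three-atom dipole meeting a bromine-bearing alkyne. I write the drawing down: `CCC/[C:9](C)=[S+:3]/[O-:1].C[C:5]#[C:8]Br>>CCC[C@@:9]1(C)[S:3][O:1][C:5](C)=[C:8]1Br`. The step drawn here, read from left to right, is a 1,3-dipolar cycloaddition of a sulfine (a thiocarbonyl oxide) to an alkyne. Partner A is `CCC/[C:9](C)=[S+:3]/[O-:1]`, which bears O1, S3 and C9, and partner B is `C[C:5]#[C:8]Br`, which bears C5 and C8.

I read the drawing before anything else. Two bonds form, C9-C8 and O1-C5. C9 carries a propyl group and a methyl group. C5 carries a methyl group, and C8 carries the bromine. C9-S3 drops to a single bond. The triple bond between C5 and C8 is drawn double in the product. The new ring has five atoms: C9, S3, O1, C5 and C8.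

Now I go through the forecast, one guess at a time. Lengths come up front. The forecaster reasoned that C9 would end up a quaternary center. It reasoned that approach to that end would be hard, and it expected C9-C8 to be the less advanced bond. The forecaster judged the oxygen end to be small and hard. It thought the methyl-bearing C5 would be the more electron-rich alkyne carbon, and it thought C8 would accept electron density best, but that polarity is probably backwards, with C8 the more electron-rich carbon and C5 the more electrophilic. The forecaster concluded that O1-C5 should run somewhat ahead of C9-C8. From this the forecaster inferred a length for each bond.

Next comes the height. The forecaster argued that a linear triple bond would have to bend before overlap became good. It judged the dipole not strongly activated. It expected some electronic help from the bromine. The forecaster concluded that these points should fix one barrier, counted from the complex of the two partners.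

Then the look of the saddle point. The forecaster pictured the alkyne only partly bent there. It pictured both forming bonds still long, with the dipole moderately changed. It concluded that the transition state should be central.

I have all the guesses down. I open the calculation and take one item at a time.

I start with the carbon-carbon bond. The calculation shows a C9-C8 distance of 2.31 Å at the transition state. The forecast of 2.30 Å for C9-C8 is 0.01 Å shorter than the calculated value and counts as a hit. Then comes a C9-C8 distance of 1.52 Å at the product end of the path.

Now the carbon-oxygen bond. The optimised structure has an O1-C5 distance of 2.18 Å at the transition state. The forecast of 2.05 Å for O1-C5 is 0.13 Å shorter than the calculated value and counts as a hit. Then I note an O1-C5 distance of 1.36 Å at the product end of the path.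

Distances are done. How far have the bonds come? The charges are IAO charges and the bond orders are of Wiberg's kind, in the IAO basis, at B3LYP-D3(BJ)/def2-SVP. The bond order of C9-C8 at the transition state, 0.29, and that of O1-C5, 0.27, are about the same. Beside them I set C9-S3 with a bond order of 1.32 at the transition state, C8-C5 with a bond order of 2.41 and S3-O1 with a bond order of 1.14.

And the path as a whole? Along the path the bonds change in one stage. Now the distance covered. C9-C8 has covered 29% of the way to its product bond order at the transition state, and O1-C5 has covered 25% of the way to its product bond order. The two forming bonds have made 27% of their change in bond order on average. The blind forecast that the transition state would be central does not hold: this is an early transition state.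

Time for the energies. What follows is electronic energy at ωB97M-V/def2-TZVP on geometries from B3LYP-D3(BJ)/def2-SVP in the gas phase wherever nothing else is named, with each barrier counted from the complex of the two partners.

I begin with the frontier orbitals of the pair. Partner A brings the HOMO of partner A at -6.3 eV at B3LYP-D3(BJ)/def2-SVP and the LUMO of partner A at -1.7 eV at B3LYP-D3(BJ)/def2-SVP. Partner B brings the HOMO of partner B at -6.9 eV at B3LYP-D3(BJ)/def2-SVP and the LUMO of partner B at 0.3 eV at B3LYP-D3(BJ)/def2-SVP. The gap from the HOMO of partner A to the LUMO of partner B at B3LYP-D3(BJ)/def2-SVP, 6.6 eV, is larger than the gap from the HOMO of partner B to the LUMO of partner A at B3LYP-D3(BJ)/def2-SVP, 5.2 eV.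

What does it cost to bring each partner to its shape at the saddle point? The electronic distortion energy of partner B at B3LYP-D3(BJ)/def2-SVP in the gas phase, 13.8 kcal/mol, is smaller than that of partner A, 14.9 kcal/mol. The payback between them is an electronic interaction energy of -16.0 kcal/mol between the two distorted partners at the transition state at B3LYP-D3(BJ)/def2-SVP in the gas phase. I set the three terms next to each other. The 14.9 kcal/mol of electronic energy to distort partner A, the 13.8 kcal/mol of electronic energy to distort partner B and the electronic interaction energy of -16.0 kcal/mol between them add up to the barrier of 12.7 kcal/mol in electronic energy above the separated molecules at B3LYP-D3(BJ)/def2-SVP in the gas phase.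

I take the two ends of the path now. Between them I count a reaction energy in electronic energy between the minima at the two ends of the path at ωB97M-V/def2-TZVP//B3LYP-D3(BJ)/def2-SVP in the gas phase that comes to -50.3 kcal/mol.

One number remains. The step carries a barrier in electronic energy above the complex of the two partners at ωB97M-V/def2-TZVP//B3LYP-D3(BJ)/def2-SVP in the gas phase that comes to 27.6 kcal/mol. The blind forecast of 22.0 kcal/mol for the barrier in electronic energy above the complex of the two partners at ωB97M-V/def2-TZVP//B3LYP-D3(BJ)/def2-SVP in the gas phase lies 5.6 kcal/mol under the calculated value.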